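Notes for later on this ring closure. Bonds to track, with the reaction as drawn: `CS(=O)(=O)[C-:4]([N+:3](C)=[CH2:7])[C:2](C1OCCO1)=[O:9]>>CS(=O)(=O)[C:4]1=[C:2](C2OCCO2)[O:9][CH2:7][N:3]1C`. C7-O9 is the one new bond. Nothing is drawn as breaking outright, and the rest is reshuffling: N3-C7 drops to a single bond, C2-O9 drops to a single bond and C4-C2 rises to a double bond.

As drawn, from left to right, this step is a ring closure of an acyl azomethine ylide to a 4-oxazoline.

Reading the left side: C4 carries the formal minus charge and the methylsulfonyl group, and it stands between N3 and C2. N3 carries the formal plus charge, a methyl group and the methylene end C7. C2 holds the carbonyl oxygen O9 and the dioxolane ring. So the chain runs O9, C2, C4, N3, C7, and the new bond joins its two ends. On the right side the formal charges are gone, and C4 and C2 share the double bond. The new ring of the product has five atoms.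

Open questions. How high is the climb to the saddle point? From which point is that height counted, and what does the count give from another point? What do other levels make of the same geometries? What does a continuum solvent do to the number? And where does the step land?

One convention for everything below: unless the sentence names something else, read every energy as electronic energy at ωB97M-V/def2-TZVP on geometries from B3LYP-D3(BJ)/def2-SVP in the gas phase and every barrier as measured from the reactant at its lowest located minimum.

The height of the closure comes out as a barrier of 2.0 kcal/mol above the reactant at its lowest located minimum, in electronic energy at ωB97M-V/def2-TZVP//B3LYP-D3(BJ)/def2-SVP in the gas phase.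

Now the starting point. This is one molecule with no partners to bring together, and the path has a minimum of its own at the reactant end. Taken from that minimum, the calculation has a barrier of 2.0 kcal/mol above the minimum at the reactant end of the path, in electronic energy at ωB97M-V/def2-TZVP//B3LYP-D3(BJ)/def2-SVP in the gas phase.

Next the level of theory, on unchanged geometries. With the saddle point and the minima on both sides kept as optimised at B3LYP-D3(BJ)/def2-SVP, the barrier in electronic energy above the reactant at its lowest located minimum in the gas phase comes to 4.6 kcal/mol at B3LYP-D3(BJ)/def2-SVP, 3.3 kcal/mol at PBE0-D3(BJ)/def2-SVP, 3.3 kcal/mol at ωB97X-D/6-311+G(d,p) and 2.0 kcal/mol at ωB97M-V/def2-TZVP. Set against the level of the geometries, going from B3LYP-D3(BJ)/def2-SVP to PBE0-D3(BJ)/def2-SVP//B3LYP-D3(BJ)/def2-SVP, in electronic energy in the gas phase, lowers the barrier, counted from the reactant at its lowest located minimum, by 1.3 kcal/mol. A second pairing: going from B3LYP-D3(BJ)/def2-SVP to ωB97X-D/6-311+G(d,p)//B3LYP-D3(BJ)/def2-SVP, in electronic energy in the gas phase, lowers the barrier, counted from the reactant at its lowest located minimum, by 1.3 kcal/mol.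

Solvent comes last, four settings in all. The barrier, counted from the reactant at its lowest located minimum, rises by 1.2 kcal/mol on the way from the gas phase into a conductor-like polarizable continuum model of acetonitrile, at B3LYP-D3(BJ)/def2-SVP, in electronic energy. Keeping that solvent and changing the model, the barrier, counted from the reactant at its lowest located minimum, moves by 0.7 kcal/mol on the way from the gas phase into the SMD (solvation model based on density) continuum model of acetonitrile, at B3LYP-D3(BJ)/def2-SVP, in electronic energy: the two values count as about the same. Then the other solvent: the barrier, counted from the reactant at its lowest located minimum, moves by 0.6 kcal/mol on the way from the gas phase into a conductor-like polarizable continuum model of toluene, at B3LYP-D3(BJ)/def2-SVP, in electronic energy: the two values count as about the same. With its second model, the barrier, counted from the reactant at its lowest located minimum, moves by 0.3 kcal/mol on the way from the gas phase into the SMD (solvation model based on density) continuum model of toluene, at B3LYP-D3(BJ)/def2-SVP, in electronic energy: the two values count as about the same.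

Now where the step leads. The closure has a reaction energy of -7.5 kcal/mol between the minima at the two ends of the path, in electronic energy at B3LYP-D3(BJ)/def2-SVP in the gas phase. The step has a reaction energy of -14.9 kcal/mol between the minima at the two ends of the path, in electronic energy at ωB97M-V/def2-TZVP//B3LYP-D3(BJ)/def2-SVP in the gas phase.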